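Look at what sits on the reacting atoms in `N#CC[C:7](=[O:9])[CH:4]=[C:10]=[O:8].FC(F)(F)[CH:2]=[O:6]>>N#CC[C:7]1=[CH:4][C:10](=[O:8])[O:6][C@@H:2](C(F)(F)F)[O:9]1`. In the first molecule C7 is a ketone carbon: it carries O9 as its carbonyl oxygen, a cyanomethyl group on one side and C4 on the other. C4 carries one hydrogen and links C7 to C10, the middle carbon of a ketene, whose second double bond goes to O8. That gives a carbonyl joined directly to a ketene, with O9 at one end of the chain and C10 at the other. The second molecule is trifluoroacetaldehyde: C2 is the aldehyde carbon, with one hydrogen and the trifluoromethyl group on it, and O6 is its oxygen.

Now compare the two sides of the drawing. Every atom of both molecules stays in the product. O9 ends up on C2 and O6 ends up on C10, so O9-C2 and C10-O6 are the two bonds that form. The product is a six-membered ring of C7, C4, C10, O6, C2 and O9, with two oxygens in the ring. C7-C4 rises to a double bond, O9-C7 drops to a single bond, C4-C10 drops to a single bond and C2-O6 drops to a single bond. C2 now stands between the two ring oxygens, still carrying its hydrogen and the trifluoromethyl group, and it is a stereocentre as drawn. The cyanomethyl group stays on C7, and C4 keeps its one hydrogen. C10 ends up with O8 as a carbonyl oxygen, next to O6 in the ring.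

How high is the pass on the way to that ring?

Energies are electronic, at B3LYP-D3(BJ)/def2-SVP; the barrier is counted from the complex of the two partners; each number in a solvent rests on single points at the gas-phase geometries and is set against the gas phase; 0.5 kcal/mol or less counts as about the same.

For this ring closure the calculation finds a barrier of 4.2 kcal/mol in the gas phase.

In the conductor-like model acetonitrile raises the barrier by 0.9 kcal/mol and toluene raises it by 0.5 kcal/mol: the second counts as about the same as in the gas phase.

In SMD acetonitrile raises the barrier by 0.5 kcal/mol and toluene raises it by 0.2 kcal/mol: both count as about the same as in the gas phase.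

Which of the two continuum models is used, the conductor-like one or SMD, moves the barrier by no more than 0.5 kcal/mol for either solvent.

C10 and C2 are the two carbons that take up a new oxygen in this step.

Charges are IAO charges.

The labelled atoms are, as drawn, O9 and C7 of the ketone carbonyl, C4 of the link, C10 and O8 of the ketene, and C2 and O6 of the aldehyde, and the bonds that change at them are O9-C2, C10-O6, C7-C4, O9-C7, C4-C10, C2-O6 and C10-O8.

At the transition state the labelled atoms bear about as much charge, signs aside, as at the reactant end of the path.

Take 100 steps computed alike whose labelled atoms bear about as much charge, signs aside, at the transition state: acetonitrile in the conductor-like model lowers the barrier in 48 of them, leaves it about the same in 35 and raises it in 17; this step is among the 17 with the higher barrier; in SMD acetonitrile leaves this step's barrier about the same.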